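`FC(F)(F)[C:9]1=[C:2](Br)[C@@H:7]2CC[C@H:8]1[C:4]2=[O:3]>>[O+:3]#[C-:4].FC(F)(F)[C:9]1=[CH:8]CC[CH:7]=[C:2]1Br`

`Fc1cccc([C:2]2=[C:9](C(F)(F)F)[C@@H:8]3CC[C@H:7]2[C:4]3=[O:3])c1>>[O+:3]#[C-:4].Fc1cccc([C:2]2=[CH:7]CC[CH:8]=[C:9]2C(F)(F)F)c1`

The pair shown is made of two reactions of a single class: each time, from left to right as drawn, a cheletropic loss of carbon monoxide from a cyclic ketone to a diene.

The bromo member and the 3-fluorophenyl member share one bridged skeleton, with the same labels on it. C4 carries O3 as a ketone and forms a one-atom bridge between C7 and C8. C2 and C9, joined by a double bond, form a second bridge between those two atoms, and two methylene groups form the third. C9 carries a trifluoromethyl group in both members.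

The left-hand side of each reaction is this one bicyclic ketone. The right-hand side is two molecules: carbon monoxide, made of C4 and O3, and a diene. That diene is a six-membered carbon ring with two double bonds.

C7-C4 and C8-C4 break, and C4 is no longer attached to the ring. C7-C2 rises to a double bond, C9-C8 rises to a double bond, and C2-C9 drops to a single bond. C4-O3, a double bond on the left, is a triple bond on the right.

The one group that is changed stands on C2: a bromine atom in the bromo member, a 3-fluorophenyl ring in the 3-fluorophenyl member. On the left-hand side it sits on an atom whose bonds change, next to C7, whose bond to C4 breaks. On the right-hand side it sits on the same atom, now an end of the C7-C2 double bond and next to C9.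

The reaction energies compared are electronic ones, for the gas phase; the same structures, those optimised at B3LYP-D3(BJ)/def2-SVP, are used at both levels; reaction energies are ranked with their signs, the more negative being the lower, and not ranked at 1.0 kcal/mol or less apart; right-hand side less left-hand side, taken between the separate, relaxed molecules of the two sides: that is either member's reaction energy.

The bromo member has a reaction energy of 7.1 kcal/mol at B3LYP/def2-SVP, the 3-fluorophenyl member one of 8.4 kcal/mol: a difference of 1.3 kcal/mol, and the bromo member lies lower.

At B3LYP-D3(BJ)/def2-SVP, 11.3 kcal/mol is computed as the reaction energy of the bromo member, 12.6 kcal/mol as that of the 3-fluorophenyl member; the two differ by 1.3 kcal/mol, with the bromo member the lower.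

Run the 3-fluorophenyl member's reaction forwards and the bromo member's backwards, on paper: the energy of that exchange is the 3-fluorophenyl member's reaction energy less the bromo member's.

Between B3LYP/def2-SVP and B3LYP-D3(BJ)/def2-SVP the shifts in reaction energy are +4.2 kcal/mol for the bromo member, +4.2 kcal/mol for the 3-fluorophenyl member; the difference is +1.3 kcal/mol both times: unchanged to the tenth.

For this class the count runs over 320 pairs, which draw on 264 reactions: this change of level shifts a reaction energy by 3.9 kcal/mol and the difference within a pair by 0.2 kcal/mol, median sizes; in eight pairs out of ten the difference changes by at most 0.4 kcal/mol; a lower member can be named at B3LYP/def2-SVP in 192 pairs: at B3LYP-D3(BJ)/def2-SVP the same member is lower in 178, the other in none, and the call is too close in 14; this pair is one of the pairs counted for the class.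

For a pair of the class that was not counted, the difference at B3LYP/def2-SVP serves as the estimate at B3LYP-D3(BJ)/def2-SVP, to within 0.4 kcal/mol eight times out of ten; the ranking is kept in 178 of 192 ranked pairs; for a single reaction energy the median shift is 3.9 kcal/mol: at least twice a difference's 0.2 kcal/mol; the 0.4 kcal/mol reflects how the differences scatter, not how accurate either level is.

In this pair the difference is the same to the tenth at both settings, within the rule's 0.4 kcal/mol; the bromo member stays the lower member, at B3LYP/def2-SVP and at B3LYP-D3(BJ)/def2-SVP.

How often such an estimate holds was counted on some computed cases of the class; for further cases it may hold less often.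

B3LYP-D3(BJ)/def2-SVP puts the reaction energies too high: on the same geometries ωB97M-V/def2-TZVP gives +7.2 kcal/mol for the bromo member and +8.1 kcal/mol for the 3-fluorophenyl member.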